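I start with what is drawn. The first reactant is `COC(=O)C[C:8]#[N+:3][S-:6]`. Its reacting part is a row of three atoms: C8, N3 and S6. N3 carries a formal plus charge and S6 a formal minus charge. C8 is triple-bonded to N3, and it also carries a methylene group that leads on to the methyl ester. The ester group therefore sits one atom away from C8. S6 is bonded to N3 alone. The second reactant is `C[Se][CH:5]=[CH2:9]`. Its double bond joins C5 and C9. C5 carries the methylseleno group, and C9 is a bare methylene end.

What has to happen? C8 and S6 are the two ends of the row, and each must find an alkene carbon. That can be done in two ways, and there is the fork. On the substituted carbon at carbon path, `COC(=O)C[C:8]#[N+:3][S-:6].C[Se][CH:5]=[CH2:9]>>COC(=O)C[C:8]1=[N:3][S:6][CH2:9][C@H:5]1[Se]C`, C8-C5 forms and S6-C9 forms. The selenium-bearing carbon then sits on C8, and the methylene end sits on S6. On the substituted carbon at sulfur path, `COC(=O)C[C:8]#[N+:3][S-:6].C[Se][CH:5]=[CH2:9]>>COC(=O)C[C:8]1=[N:3][S:6][C@H:5]([Se]C)[CH2:9]1`, C8-C9 forms and S6-C5 forms. On both paths the alkene bond between C5 and C9 drops to a single bond, and C8-N3, drawn triple, is drawn double in the product. Each product is a five-membered ring: `COC(=O)CC1=NSC[C@H]1[Se]C` on the one side, `COC(=O)CC1=NS[C@H]([Se]C)C1` on the other.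

Which pairing should come with the lower barrier? The forecaster reasoned that S6 would be the nucleophilic end and C8 the electrophilic end. It thought that the ester group would do little beyond an inductive pull on C8. The forecaster argued that the selenium lone pair would push electron density onto C9. It reasoned that C5 could best carry positive charge and accept the sulfur. It judged that C8 should pair with C9 and that S6 should pair with C5. The forecaster thought that the frontier orbitals would match at both ends of that pairing. It reasoned that the rival pairing would mismatch both the orbital coefficients and the charge stabilization. The forecaster expected that the substituted carbon at sulfur path would have the lower barrier.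

What follows is electronic energy at ωB97M-V/def2-TZVP on geometries from B3LYP-D3(BJ)/def2-SVP in the gas phase wherever nothing else is named, with each barrier counted from the separated molecules. On the two barriers, the blind forecast that the substituted carbon at sulfur path would have the lower barrier does not hold: the barrier in electronic energy above the separated molecules at ωB97M-V/def2-TZVP//B3LYP-D3(BJ)/def2-SVP in the gas phase on the substituted carbon at sulfur path, 7.6 kcal/mol, and that on the substituted carbon at carbon path, 7.5 kcal/mol, are about the same.

I have two heights now, and I still want the shape of each saddle point. How far each new bond has come is my next question, and the bond orders are of Wiberg's kind, in the IAO basis, at B3LYP-D3(BJ)/def2-SVP.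

I begin with the pairing of C8 and C5. Its saddle point has 2.27 Å for C8-C5 and 2.72 Å for S6-C9 at the transition state of the substituted carbon at carbon path. C8-C5 has made 27% of its change in bond order, and S6-C9 has made 28% of its change in bond order. S6-C9 and C8-C5 are about equally far along at the transition state of the substituted carbon at carbon path.

I turn to the pairing of C8 and C9. Here the computed structure shows 2.16 Å for C8-C9 and 3.01 Å for S6-C5 at the transition state of the substituted carbon at sulfur path. For the carbon-carbon bond, C8-C9 has made 31% of its change in bond order. For the sulfur-carbon bond, S6-C5 has made 19% of its change in bond order.

Both saddle points are in view. Where do they sit on the way to the products? The transition state is early in both paths.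

Next I set the two barriers side by side. The barrier in electronic energy above the separated molecules at ωB97M-V/def2-TZVP//B3LYP-D3(BJ)/def2-SVP in the gas phase of the substituted carbon at carbon path and that of the substituted carbon at sulfur path lie 0.1 kcal/mol apart, which counts as about the same. I commit to the plain reading: the substituted carbon at carbon path and the substituted carbon at sulfur path lie too close to name a winner.

Now the products. The reaction energy in electronic energy between the separate, relaxed molecules of the two sides at ωB97M-V/def2-TZVP//B3LYP-D3(BJ)/def2-SVP in the gas phase on the substituted carbon at carbon path, -56.8 kcal/mol, is lower than that on the substituted carbon at sulfur path, -55.5 kcal/mol.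

One more comparison remains on the barriers. The barrier in electronic energy above the separated molecules at B3LYP-D3(BJ)/def2-SVP in the gas phase on the substituted carbon at carbon path, 2.0 kcal/mol, is higher than that on the substituted carbon at sulfur path, 0.8 kcal/mol.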